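`CCC(=O)c1ccc([C:9]#[N+:8][S-:2])cc1.[CH:5]#[CH:6]`

Notes to self: one saddle point, several barriers. C9 carries a benzene ring, and a propanoyl group sits para to C9 on that ring. C9 is triple-bonded to N8, which bears the formal plus charge, and S2 hangs on N8 with the formal minus charge. On the other side, C5 and C6 of acetylene carry one hydrogen each and nothing else. The reaction as drawn: `CCC(=O)c1ccc([C:9]#[N+:8][S-:2])cc1.[CH:5]#[CH:6]>>CCC(=O)c1ccc(-[c:9]2[n:8][s:2][cH:6][cH:5]2)cc1`. As drawn, from left to right, this step is a 1,3-dipolar cycloaddition of a nitrile sulfide to an alkyne. Two bonds form, C9-C5 and S2-C6. The drawn product holds a five-membered ring with nitrogen and sulfur next to each other.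

How high is the barrier of this step? And what happens to that number as the kind of energy and the standard state change?

Convention for these notes: unless something else is named, an energy here is an electronic energy at ωB97M-V/def2-TZVP on geometries from B3LYP-D3(BJ)/def2-SVP in the gas phase, and a barrier is counted from the separated molecules. In the calculation, the step has a barrier of 10.1 kcal/mol in electronic energy above the separated molecules at ωB97M-V/def2-TZVP//B3LYP-D3(BJ)/def2-SVP in the gas phase.

What does the zero-point term do? Zero-point energy is the vibrational energy a molecule keeps even in the lowest state of each of its vibrations. With that term in, the step has a barrier of 10.7 kcal/mol in electronic energy with zero-point energy above the separated molecules at ωB97M-V/def2-TZVP//B3LYP-D3(BJ)/def2-SVP in the gas phase. As a shift, going from electronic energy to electronic energy with zero-point energy at B3LYP-D3(BJ)/def2-SVP in the gas phase moves the barrier, counted from the separated molecules, by 0.7 kcal/mol, which counts as about the same.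

Where does enthalpy put it? Here the step has a barrier of 10.1 kcal/mol in enthalpy above the separated molecules at ωB97M-V/def2-TZVP//B3LYP-D3(BJ)/def2-SVP in the gas phase. In shift form, going from electronic energy to enthalpy at B3LYP-D3(BJ)/def2-SVP in the gas phase moves the barrier, counted from the separated molecules, by 0.0 kcal/mol, which counts as about the same.

And free energy? Now the step has a barrier of 20.6 kcal/mol in free energy (harmonic, 1 atm) above the separated molecules at ωB97M-V/def2-TZVP//B3LYP-D3(BJ)/def2-SVP in the gas phase. As a shift, going from electronic energy to free energy (harmonic, 1 atm) at B3LYP-D3(BJ)/def2-SVP in the gas phase raises the barrier, counted from the separated molecules, by 10.5 kcal/mol.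

The treatment of low modes is the next thing to vary, and the step has a barrier of 20.9 kcal/mol in free energy (low modes after Grimme, 1 atm) above the separated molecules at ωB97M-V/def2-TZVP//B3LYP-D3(BJ)/def2-SVP in the gas phase. In shift form, going from electronic energy to free energy (low modes after Grimme, 1 atm) at B3LYP-D3(BJ)/def2-SVP in the gas phase raises the barrier, counted from the separated molecules, by 10.8 kcal/mol.

The standard state comes last, and the step has a barrier of 18.7 kcal/mol in free energy (harmonic, 1 M) above the separated molecules at ωB97M-V/def2-TZVP//B3LYP-D3(BJ)/def2-SVP in the gas phase. As a shift, going from electronic energy to free energy (harmonic, 1 M) at B3LYP-D3(BJ)/def2-SVP in the gas phase raises the barrier, counted from the separated molecules, by 8.6 kcal/mol. Its partner with the low-mode treatment is a barrier of 19.0 kcal/mol in free energy (low modes after Grimme, 1 M) above the separated molecules at ωB97M-V/def2-TZVP//B3LYP-D3(BJ)/def2-SVP in the gas phase. In shift form, going from electronic energy to free energy (low modes after Grimme, 1 M) at B3LYP-D3(BJ)/def2-SVP in the gas phase raises the barrier, counted from the separated molecules, by 8.9 kcal/mol.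

Where does the step lead?

The step has a reaction energy in electronic energy between the minima at the two ends of the path at B3LYP-D3(BJ)/def2-SVP in the gas phase that comes to -77.1 kcal/mol.

The step also has a reaction energy in electronic energy between the minima at the two ends of the path at ωB97M-V/def2-TZVP//B3LYP-D3(BJ)/def2-SVP in the gas phase that comes to -84.6 kcal/mol.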